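Two bonds have to be made in `C/[N+:4]([O-:8])=[CH:9]/c1cccc(Cl)c1.C/[CH:1]=[CH:7]/C=O>>C[N:4]1[O:8][C@@H:7](C=O)[C@H:1](C)[C@@H:9]1c1cccc(Cl)c1`: C9-C1 and O8-C7. Nothing is drawn as breaking. C9-N4 drops to a single bond, and C1-C7 drops to a single bond.

As drawn, from left to right, this step is a 1,3-dipolar cycloaddition of a nitrone to an alkene.

Reading the drawing: on the left, N4 carries a methyl group, a formal positive charge and O8 with a formal negative charge, and C9 carries the chlorophenyl ring. In the other partner, C1 carries a methyl group and C7 carries the formyl group. On the right, a five-membered ring runs N4, O8, C7, C1, C9.

The saddle point and the minima on both sides were optimised at B3LYP-D3(BJ)/def2-SVP in gas phase. This saddle point is endo, with formyl as the reference group, and s-cis: the oxygen of the carbonyl group on C7 is on the same side of its bond to C7 as the double bond C1-C7. The reacting atoms form a ring of five atoms there.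

Open questions for later me: how high is this saddle point above the two molecules? What does each other level give on these optimised structures? And how far is each barrier from the one at the level of the optimisation?

For the numbers, what follows is electronic energy at B3LYP-D3(BJ)/def2-SVP in the gas phase, with each barrier counted from the separated molecules, wherever nothing else is named. The calculation places the saddle point at an 8.8 kcal/mol barrier in electronic energy above the separated molecules at B3LYP-D3(BJ)/def2-SVP in the gas phase.

Single points now, one level after another. Swapping the basis set alone, the computed step has an 8.8 kcal/mol barrier in electronic energy above the separated molecules at B3LYP-D3(BJ)/6-31G(d)//B3LYP-D3(BJ)/def2-SVP in the gas phase. A second functional on that basis set gives a 10.0 kcal/mol barrier in electronic energy above the separated molecules at M06-2X/6-31G(d)//B3LYP-D3(BJ)/def2-SVP in the gas phase. A third functional, back on the basis set of the optimisation, gives a 9.6 kcal/mol barrier in electronic energy above the separated molecules at ωB97X-D/def2-SVP//B3LYP-D3(BJ)/def2-SVP in the gas phase. That third functional on the remaining basis set gives a 16.6 kcal/mol barrier in electronic energy above the separated molecules at ωB97X-D/def2-TZVP//B3LYP-D3(BJ)/def2-SVP in the gas phase.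

Now the product side, in the same order of levels. At the start stands a -18.8 kcal/mol reaction energy in electronic energy between the separate, relaxed molecules of the two sides at B3LYP-D3(BJ)/def2-SVP in the gas phase. The basis-set swap gives a -19.9 kcal/mol reaction energy in electronic energy between the separate, relaxed molecules of the two sides at B3LYP-D3(BJ)/6-31G(d)//B3LYP-D3(BJ)/def2-SVP in the gas phase. Next comes a -30.4 kcal/mol reaction energy in electronic energy between the separate, relaxed molecules of the two sides at M06-2X/6-31G(d)//B3LYP-D3(BJ)/def2-SVP in the gas phase. The third functional gives a -27.7 kcal/mol reaction energy in electronic energy between the separate, relaxed molecules of the two sides at ωB97X-D/def2-SVP//B3LYP-D3(BJ)/def2-SVP in the gas phase, and its last entry is a -21.0 kcal/mol reaction energy in electronic energy between the separate, relaxed molecules of the two sides at ωB97X-D/def2-TZVP//B3LYP-D3(BJ)/def2-SVP in the gas phase.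

Back to the barriers, each single point set against the level of the optimisation. For the basis-set swap, from B3LYP-D3(BJ)/def2-SVP to B3LYP-D3(BJ)/6-31G(d)//B3LYP-D3(BJ)/def2-SVP the barrier, counted from the separated molecules, moves by 0.0 kcal/mol: the two values count as about the same; both barriers are in electronic energy in the gas phase. Next in line, from B3LYP-D3(BJ)/def2-SVP to M06-2X/6-31G(d)//B3LYP-D3(BJ)/def2-SVP the barrier, counted from the separated molecules, rises by 1.2 kcal/mol; both barriers are in electronic energy in the gas phase. Then, from B3LYP-D3(BJ)/def2-SVP to ωB97X-D/def2-SVP//B3LYP-D3(BJ)/def2-SVP the barrier, counted from the separated molecules, moves by 0.8 kcal/mol: the two values count as about the same; both barriers are in electronic energy in the gas phase. And for the last entry, from B3LYP-D3(BJ)/def2-SVP to ωB97X-D/def2-TZVP//B3LYP-D3(BJ)/def2-SVP the barrier, counted from the separated molecules, rises by 7.8 kcal/mol; both barriers are in electronic energy in the gas phase.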